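Take this reaction, and look for the bonds that have to be made and broken: `C/[C:6](C#N)=[C:2](\[OH:5])[C:3](=O)O>>[H]/[O+:5]=[C-:2]/[C:6](C)(C#N)[C:3](=O)O`. The bonds that change in this step: a carbon-carbon bond forms, a carbon-carbon bond breaks, a carbon-oxygen single bond becomes a double bond and a carbon-carbon double bond becomes a single bond; the members of its class, steps that start from one molecule, drawn from a public data set and recomputed here, share this pattern. The class takes in which changing bonds share an atom and leaves out all else in a structure; in size the members go up to 10 non-hydrogen atoms.

You have to make C3-C6 and break C3-C2, and the two bonds share C3, the carbon of the carboxylic acid group. What do you start from? An open-chain enol, with a carbon-carbon double bond between C2 and C6. C6 carries a methyl group and a cyano group. C2 carries the carboxylic acid group and a hydroxyl group, whose oxygen is O5. Where do the reacting atoms stand at the saddle point? C2, C3 and C6 form a three-membered ring there, and O5 lies outside it. And the other two bonds? C2-C6 drops to a single bond and C2-O5 rises to a double bond. What is new in the product? C6 now bears four carbon neighbours: the methyl group, the cyano group, C3 and C2. C2 bears no hydrogen and a formal negative charge. O5 bears a hydrogen and a formal positive charge.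

One level throughout, B3LYP-D3(BJ)/def2-SVP, gas phase, geometries and harmonic frequencies included; in this class one molecule passes through the saddle point; each barrier is taken from the minimum at the reactant end of the path. The zero-point energy is the vibrational energy left at absolute zero; the saddle point's share less the starting point's is added to the electronic barrier. With zero-point energy the barrier of this step reads 75.0 kcal/mol, in electronic energy 77.1 kcal/mol: they differ by the correction, -2.1 kcal/mol. -1.9 kcal/mol is the median correction over 65 of the class's steps, and -2.5 kcal/mol to -1.4 kcal/mol holds four in five of them; the step told here lies inside that range. An estimate for a further step of the class: its electronic barrier with 1.9 kcal/mol taken off, give or take 0.6 kcal/mol; at least four counted steps in five bear that out. What the median correction gives here, 75.2 kcal/mol, misses the computed 75.0 kcal/mol by 0.2 kcal/mol: inside the margin.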